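How far along its path does the saddle point of `COC(=O)Oc1ccc(-[n:4]2[n:9][n:6][c:7](C)[n:1]2)cc1>>COC(=O)Oc1ccc([N-:4][N+:1]#[C:7]C)cc1.[N:9]#[N:6]` lie, and where does that place this step among others of its kind?

Start with what has to be made and broken. Two bonds have to break, C7-N6 and N4-N9, and no new bond between separate atoms has to form. Two others change in order, C7-N1 and N9-N6. The reactant is `COC(=O)Oc1ccc(-n2nnc(C)n2)cc1`, and the products are `CC#[N+][N-]c1ccc(OC(=O)OC)cc1` and `N#N`. As drawn, from left to right, this step is a loss of dinitrogen from a 2,5-disubstituted tetrazole to a nitrile imine.

Let us go through that slowly, with the labels in hand. The reactant holds a five-membered ring of four nitrogens and one carbon. Reading round the ring, the atoms stand in the sequence N4, N9, N6, C7, N1, and N1 is bonded to N4 as well. Both breaking bonds are ring bonds. Cutting C7-N6 and N4-N9 takes N9 and N6 out of the ring as one unit. These two atoms stay bonded to each other and depart as dinitrogen, where N9-N6 is drawn as a triple bond.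

Now look at what remains. N4, N1 and C7 stand in an open chain in the other product. In that chain N4 carries a formal negative charge and N1 a formal positive charge, and C7-N1 is drawn as a triple bond. The reactant carries no formal charges. A count of the atoms helps here: the ring starts with four nitrogens and one carbon, two nitrogens depart, and two nitrogens and the carbon remain in the chain. Both sides hold the same atoms, so one molecule simply becomes two.

Next come the groups on the reacting atoms. N1, N9 and N6 bear no substituent at all. C7 bears a methyl group in the reactant and keeps it in the product. None of the bonds inside the substituents is among those that change. N4 bears a benzene ring on both sides of the reaction. The para position of that benzene ring carries a methyl carbonate group, joined to the ring through an oxygen atom.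

A bond's progress is the share made of its change in Wiberg bond order from end to end of the path; the energies, electronic, in the gas phase, at B3LYP-D3(BJ)/def2-SVP, count from the minimum at the reactant end of the path. The barrier comes to 39.1 kcal/mol, the reaction energy to +18.4 kcal/mol. At the saddle point C7-N6 measures 1.78 Å (bond order 0.54) and N4-N9 measures 2.19 Å (bond order 0.31). 68%: so far, on the mean, the two breaking bonds have come at the saddle point; over 74 steps of the class, computed alike, the median is 68%, and the middle eight tenths run from 67% to 71%: this step lies at that median. These steps split at their median reaction energy, +20.4 kcal/mol: the less uphill half has its saddle points at a median of 68%, the other half at 69%: within a point of each other: in this class the two halves do not part; this step is of the less uphill half. Three classes computed alike, in the order of their median reaction energies, each with that median and with the median of how far the bonds have come at its saddle points: 222 steps of the kind a diimide reduction of an alkene: -71.4 kcal/mol, 21%; 66 steps of the kind a transfer of two hydrogens from formic acid to a carbonyl group, drawn as one step: -17.7 kcal/mol, 42%; this step's own class, 74 steps: +20.4 kcal/mol, 68%. Eight of ten or more of the steps of this step's class keep within 3 points of its median; allow for as much on a next step of the class.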